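Question: for the step `C1CC1[C:3](C1CC1)=[S+:5][O-:6].C[C:4]#[C:7]Br>>C[C:4]1=[C:7](Br)[C:3](C2CC2)(C2CC2)[S:5][O:6]1`, what happens to the bonds, where does the transition state lie, and how high is the barrier?

The ring in which the bonds change has five atoms: C3, S5 and O6 come from the sulfine `[O-:6][S+:5]=[C:3](C1CC1)C1CC1`, and C4 and C7 come from the alkyne `C[C:4]#[C:7]Br`. In the sulfine, C3 carries two cyclopropyl groups and is drawn double to S5, S5 bears the positive formal charge, and O6, joined to S5, bears the negative one. In the alkyne, C4 carries the methyl group, C7 carries the bromine, and C7-C4 is drawn as a triple bond.

The step drawn here, read from left to right, is a 1,3-dipolar cycloaddition of a sulfine (a thiocarbonyl oxide) to an alkyne.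

Two bonds form: C3-C7 joins the carbon with the two cyclopropyl groups to the carbon with the bromine, and O6-C4 joins the oxygen to the carbon with the methyl group. These two bonds close the ring, which reads C3, S5, O6, C4, C7 as one goes round it. C3-S5 drops to a single bond. C7-C4 is drawn double in the ring, and C3 now has four neighbours: S5, C7 and the two cyclopropyl groups. S5 and O6 carry no formal charge in the drawn ring.

For the path, energies are given in electronic energy at B3LYP-D3(BJ)/def2-SVP in the gas phase, unless something else is named, and a barrier is counted from the complex of the two partners. Throughout, bond orders are Wiberg bond orders in the IAO basis and charges are IAO charges.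

Where on the path does the transition state lie? The transition state lies at 36% of the stretch of the path in which the bonds change. Judged by how far the bond changes have come, the transition state is early.

At that point, how long are C3-C7 and O6-C4, and what bond order does each have? 36% into the stretch of the path in which the bonds change, the electronic energy at B3LYP-D3(BJ)/def2-SVP in the gas phase stands at 22.8 kcal/mol above the complex of the two partners; C3-C7 is 2.33 Å long (bond order 0.28), O6-C4 is 2.14 Å long (0.28).

How high is the barrier? The calculation gives a 22.8 kcal/mol barrier in electronic energy above the complex of the two partners at B3LYP-D3(BJ)/def2-SVP in the gas phase. Beside it stands a 28.8 kcal/mol barrier in electronic energy above the complex of the two partners at ωB97M-V/def2-TZVP//B3LYP-D3(BJ)/def2-SVP in the gas phase.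

The path runs in one stage.

Then C3-C7 and O6-C4 come up again: how long are they at the next point of the path, and what are their bond orders? 73% into the stretch of the path in which the bonds change, the electronic energy at B3LYP-D3(BJ)/def2-SVP in the gas phase stands at 2.8 kcal/mol below the complex of the two partners; C3-C7 is 1.90 Å long (bond order 0.77), O6-C4 is 1.69 Å long (0.78).

The point at 73% of that stretch is not the path's end: its energy stands 51.4 kcal/mol above the minimum at the product end of the path. The step as drawn has a reaction energy of -54.2 kcal/mol in electronic energy between the minima at the two ends of the path at B3LYP-D3(BJ)/def2-SVP in the gas phase. Oxidised sulfur needs a larger basis than def2-SVP. On the same geometries the more reliable ωB97M-V/def2-TZVP gives this step a reaction energy of -48.4 kcal/mol.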